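On seeing `CNC(C)N(C)C` beside `[H]/N=C\C` and `CN(C)C`, the forecaster thought of an alkyl group shifting from one nitrogen to the other over the carbon that lies between them. The forecaster pictured a four-membered arrangement in which the migrating methyl carbon would be partly bonded to both nitrogens at once. The forecaster reasoned that a methyl group in such an arrangement could neither invert cleanly nor be attacked from the rear, so that the orbital phases on the migrating carbon would be mismatched. The lone pair on the dimethylated nitrogen was expected to help somewhat by feeding electron density toward the methyl carbon, and the methyl substituents were expected to add only weak stabilisation. From this the forecaster concluded that the barrier should be very high, of the kind it associated with forbidden alkyl shifts. The forecaster assumed a strongly synchronous mechanism, and it reasoned that the transition state should therefore be central. The forming bond to the methyl carbon was expected to be stretched, and the breaking bond at the aminal carbon was expected to be elongated to a comparable length.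

The drawn structures fix what has to change. In the labelled reaction `C[N:6](C)[CH:9](C)[NH:2][CH3:7]>>[H]/[N:2]=[CH:9]\C.C[N:6](C)[CH3:7]`, the methyl carbon C7 sits on N2 in the reactant and on N6 in the product. C7-N6 forms, C7-N2 breaks and C9-N6 breaks, while C9-N2 rises to a double bond. The four reacting atoms N2, C7, N6 and C9 make up the ring of the transition state.

The geometry comes next. The calculation gives, for the saddle point, C7-N6 at 2.04 Å and C7-N2 at 2.27 Å and C9-N6 at 1.53 Å at the transition state. On the two bonds to the methyl carbon: C7-N6 at the transition state, 2.04 Å, is shorter than C7-N2, 2.27 Å. For what follows, the charges are IAO charges and the bond orders are of Wiberg's kind, in the IAO basis, at B3LYP-D3(BJ)/def2-SVP on the data set's geometries. The calculation gives C7-N6 with a bond order of 0.45 at the transition state and C7-N2 with a bond order of 0.47. On the bond at the aminal carbon: the bond order of C7-N2 at the transition state, 0.47, is smaller than that of C9-N6, 0.85. The fourth bond of the ring appears as C9-N2 with a bond order of 1.15 at the transition state. On how far each bond has come: C7-N6 has made 44% of its change in bond order, and C7-N2 has made 55% of its change in bond order. For the third bond, C9-N6 has made 13% of its change in bond order. With this bond lagging behind the other two, the mechanism is less synchronous than the forecaster assumed. Over the set, the three forming and breaking bonds have made 37% of their change in bond order on average. The charges at the two nitrogens come out as -0.63 e on N2 and -0.10 e on N6.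

The remaining question is how high this saddle point lies. For the energies, barriers are counted from the reactant as the data set optimised it on its own; unless something else is named they are given in electronic energy, in the gas phase, at B3LYP-D3/TZVP. The RGD1 data set reports no path followed from this saddle point at a DFT level; it assigned the saddle point to this reaction with a trained classifier; the energies, at B3LYP-D3/TZVP, are the set's own, and the bond orders and charges are ours, at B3LYP-D3(BJ)/def2-SVP on the set's geometries. The calculation gives an 82.3 kcal/mol barrier in electronic energy at B3LYP-D3/TZVP in the gas phase (above the reactant as the data set optimised it on its own). Between the two sides it gives a reaction energy of 11.9 kcal/mol in electronic energy at B3LYP-D3/TZVP in the gas phase (between the molecules of the two sides, each as the data set optimised it on its own). For the back reaction it gives a 70.4 kcal/mol reverse barrier in electronic energy at B3LYP-D3/TZVP in the gas phase (above the separate products, each as the data set optimised it on its own).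

The verdicts can now be set down item by item. On the barrier: the blind forecast of 52.0 kcal/mol for the barrier in electronic energy at B3LYP-D3/TZVP in the gas phase (above the reactant as the data set optimised it on its own) lies 30.3 kcal/mol under the calculated value. On the position of the transition state: the blind forecast that the transition state would be central does not hold: this is an early transition state. On the forming bond: the blind forecast of 2.15 Å for C7-N6 at the transition state is 0.11 Å longer than the calculated value and counts as a hit. On the breaking bond at C9: the forecast of 2.05 Å for C9-N6 is 0.52 Å longer than the calculated value.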